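`N#CC[C:3]1=[CH:8][CH2:9][C:7](=O)[O:6][C@H:5]1c1ccccc1`

Let us begin at C5: it carries the phenyl group, it is bonded to the ring oxygen O6, and its other ring neighbour is C3, which bears the cyanomethyl group. C7 is the carbonyl carbon of the ester group, and the methylene C9 is joined to it. We write the step as `N#CC[C:3]1=[CH:8][CH2:9][C:7](=O)[O:6][C@H:5]1c1ccccc1>>N#CC/[C:3]([CH:8]=[CH2:9])=[CH:5]\c1ccccc1.O=[C:7]=[O:6]`. The step drawn here, read from left to right, is a retro-hetero-Diels-Alder loss of carbon dioxide from a 3,6-dihydro-2-pyranone to a diene.

The ring as drawn has six members. Two bonds break, C9-C7 and C5-O6. On the board, C8-C3 drops to a single bond. C9-C8 rises to a double bond, C3-C5 rises to a double bond, and O6-C7 rises to a double bond.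

From the structures one would expect these changes to run around the ring in one concerted shift through a single transition state, so the forecaster expected one stage. The forecaster reasoned that the phenyl group on C5 would spread any radical or cationic character developing there. It reasoned that the carbon-oxygen bond was the more polar and the weaker of the two. C9-C7 was expected to get no such help, so C5-O6 should lead and C9-C7 should trail. The forecaster judged that very stable products would push the transition state toward the reactant side. It expected clear bond stretching there as well, and it concluded that the transition state should be central. The forecaster argued that both bonds would have to lengthen ahead of the new pi bonds, and it expected the phenyl group to trim the barrier somewhat.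

Now we go to the path, where energies are given in electronic energy at B3LYP-D3(BJ)/def2-SVP in the gas phase, unless something else is named, and a barrier is counted from the minimum at the reactant end of the path. For the bonds we watch, bond orders are Wiberg bond orders in the IAO basis. Take C5-O6 and C9-C7 on the climb: at 27% of the stretch of the path in which the bonds change the electronic energy at B3LYP-D3(BJ)/def2-SVP in the gas phase is 25.5 kcal/mol above the minimum at the reactant end of the path, with C9-C7 at 1.56 Å (bond order 0.90), C5-O6 at 1.89 Å (0.62).

Where does the transition state lie? The transition state lies at 55% of the stretch of the path in which the bonds change. The blind forecast that the transition state would be central holds: judged by how far the bond changes have come, the transition state is central. Now C9-C7 and C5-O6 again: at 55% of the stretch of the path in which the bonds change the electronic energy at B3LYP-D3(BJ)/def2-SVP in the gas phase is 33.8 kcal/mol above the minimum at the reactant end of the path, with C9-C7 at 1.75 Å (bond order 0.63), C5-O6 at 2.20 Å (0.25). At 55% of that stretch the path is not yet at its end: the energy there lies 38.1 kcal/mol above the minimum at the product end of the path. The step as a whole comes to a -4.3 kcal/mol reaction energy in electronic energy between the minima at the two ends of the path at B3LYP-D3(BJ)/def2-SVP in the gas phase.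

How high is the barrier? The calculation has a 33.8 kcal/mol barrier in electronic energy above the minimum at the reactant end of the path at B3LYP-D3(BJ)/def2-SVP in the gas phase. Beside it stands a 40.9 kcal/mol barrier in electronic energy above the minimum at the reactant end of the path at ωB97M-V/def2-TZVP//B3LYP-D3(BJ)/def2-SVP in the gas phase. The blind forecast of 34.0 kcal/mol for the barrier in electronic energy above the minimum at the reactant end of the path at B3LYP-D3(BJ)/def2-SVP in the gas phase was 0.2 kcal/mol too high, which counts as a hit.

Which of the two breaking bonds moves first? The blind forecast that C5-O6 would change before C9-C7 along the path holds: along the path C9-C7 lags behind C5-O6. In numbers, C5-O6 is half changed at 41% of the stretch of the path in which the bonds change, and C9-C7 is half changed at 63% of that stretch.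

How many stages does the path have? The blind forecast that the path would run in one stage holds: the path has a single stage.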